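`C=[CH2:8].C=[C:2](C)[NH2:3]`

Four atoms make the ring at the transition state: C8, H8, N3 and C2. A sceptic starts from what is drawn, and the drawing is this: `C=[CH2:8].C=[C:2](C)[NH2:3]>>C=[CH:8][C:2](=C)C.[NH3:3]`. On the left, the hydrogen H8 stands on C8, one of the two carbons of `C=[CH2:8]`, and a double bond joins that pair. In `C=[C:2](C)[NH2:3]`, the carbon C2 carries the nitrogen N3, a methyl group and a methylene end. On the right, C8 is bonded to C2 in `C=[CH:8][C:2](=C)C`, a molecule with two double bonds, and the former H8 stands on N3 in `[NH3:3]`. Atom by atom, then, C2-C8 forms and N3-H8 forms. C8-H8 breaks and C2-N3 breaks. Two bonds form and two break, and each of the four is a side of that ring. C2 keeps its methyl group and its methylene end, and the double bond at C8 stays in place. The nitrogen ends with three hydrogens: the two it brought and H8.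

The drawing stops there, and the calculation has to be questioned for the rest, with its terms pinned down at the outset. Barriers are counted from the complex of the two partners; unless something else is named they are given in electronic energy, in the gas phase, at B3LYP-D3(BJ)/def2-SVP. One more term needs fixing: by bond order is meant the Wiberg bond order in the IAO basis.

Where on the way does the saddle point lie? The transition state lies at 31% of the stretch of the path in which the bonds change. How high does it stand? That saddle point has a barrier in electronic energy above the complex of the two partners at B3LYP-D3(BJ)/def2-SVP in the gas phase that comes to 82.4 kcal/mol. Next to it comes a barrier in electronic energy above the complex of the two partners at ωB97M-V/def2-TZVP//B3LYP-D3(BJ)/def2-SVP in the gas phase that comes to 85.9 kcal/mol. How far have the bond changes come at that point? Judged by how far the bond changes have come at the transition state, 53% on average (under 40% early, over 60% late), the transition state is central; the per cent of the stretch says where it lies on the way, which is another measure.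

Do the four bonds change together or one after the other? Along the path C8-H8 changes before C2-N3, and along the path C8-H8 and N3-H8 change together. Along the path the bonds change in one stage. Where does each breaking bond reach its midpoint? C8-H8 is half changed at 24% of the stretch of the path in which the bonds change, and C2-N3 is half changed at 75% of that stretch. And the two new bonds, where do they stand on that scale? C2-C8 is half changed at 40% of that stretch, and N3-H8 is half changed at 26% of that stretch.

What does C8-H8 have left at the next point to check? At 49% of the stretch of the path in which the bonds change the electronic energy at B3LYP-D3(BJ)/def2-SVP in the gas phase is 73.9 kcal/mol above the complex of the two partners, with C2-C8 at 1.86 Å (bond order 0.71), N3-H8 at 1.03 Å (0.84), C8-H8 at 2.27 Å (0.03), C2-N3 at 1.56 Å (0.80). And C2-N3, the bond that ties the nitrogen to C2: how much of it remains at the last point to check? At 99% of that stretch the energy is 24.6 kcal/mol, with C2-C8 at 1.49 Å (bond order 1.05), N3-H8 at 1.02 Å (0.93), C8-H8 at 3.00 Å (0.00), C2-N3 at 2.06 Å (0.17). The point at 99% of that stretch is not the path's end: its energy stands 30.9 kcal/mol above the minimum at the product end of the path. The calculation gives a reaction energy of -6.3 kcal/mol in electronic energy between the minima at the two ends of the path at B3LYP-D3(BJ)/def2-SVP in the gas phase.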